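Which bonds have to be made and broken in `C[N+:9](C)([CH2:7][CH3:1])[CH-:3][c:8]1c(F)c(F)c(F)c(F)c1F>>[CH2:1]=[CH2:7].C[N:9](C)[CH2:3][c:8]1c(F)c(F)c(F)c(F)c1F`, and what stands on each side of the arrow?

Start with the labels. One bond forms and two break: H1-C3 forms, while H1-C1 and C7-N9 break.

As drawn, from left to right, this step is an alpha',beta elimination of a free ammonium ylide over five centres, the ylide carbon taking the beta hydrogen, giving an alkene and a tertiary amine.

Now take the left side of the arrow, which holds one molecule, `[CH3:1][CH2:7][N+:9](C)(C)[CH-:3][c:8]1c(F)c(F)c(F)c(F)c1F`. Its N9 carries a formal positive charge and has four carbon neighbours: two methyl groups, C7 and C3. C7 is the methylene carbon of an ethyl group, and C1 is the methyl end of that group, with three hydrogens, one of them H1. C3 carries a formal negative charge and one hydrogen, and it is bonded to C8. C8 belongs to a benzene ring, and each of the other five ring carbons bears a fluorine. Read along the bonds of the drawing, C3 is joined to N9, N9 to C7, C7 to C1 and C1 to H1.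

The right side holds two molecules. The first, `[CH2:1]=[CH2:7]`, is ethene, made of C1 and C7 with two hydrogens on each carbon, and C1-C7 rises to a double bond. The second, `C[N:9](C)[CH2:3][c:8]1c(F)c(F)c(F)c(F)c1F`, is the tertiary amine. In it N9 is neutral, with three carbon neighbours: two methyl groups and C3. C3 is neutral as well and holds two hydrogens, the former H1 among them.

Electronic energies in the gas phase are used throughout; reaction energies are differences between the separate, relaxed molecules of the two sides; one set of geometries, optimised at B3LYP-D3(BJ)/def2-SVP, serves both levels.

At B3LYP/def2-SVP this step's reaction energy is -28.3 kcal/mol; at B3LYP-D3(BJ)/def2-SVP it is -21.7 kcal/mol: the reaction energy shifts by +6.6 kcal/mol.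

Among the 34 steps counted for this class, shifts run from +6.8 kcal/mol to +7.9 kcal/mol in eight cases of ten, with a median of +7.7 kcal/mol; among those counted, this step lies under that span.

As to a further step of the class, its reaction energy at B3LYP/def2-SVP plus 7.7 kcal/mol stands for the one at B3LYP-D3(BJ)/def2-SVP, give or take 0.9 kcal/mol, that span's farthest reach from its median; it is the shift's spread that the margin measures: how near either level comes to the true value is another matter.

This step by the rule: -28.3 kcal/mol plus 7.7 kcal/mol comes to -20.6 kcal/mol; the value computed at B3LYP-D3(BJ)/def2-SVP is -21.7 kcal/mol; the difference, 1.1 kcal/mol, is outside the margin.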